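`O=[S:5]1(=O)[CH2:1][CH:3]=[CH:8][CH:7]=[C:10](C2CC2)[CH2:4]1`

The two carbons bonded to the sulfonyl sulfur S5 are both ring methylene groups, and they differ in what stands next to them. C1 is bonded to C3, which carries only hydrogen and is one end of the double bond to C8. C4 is bonded to C10, which carries a cyclopropyl group and is one end of the double bond to C7. The ring as drawn has seven members. S5 also holds its two oxygens, and these are the only other groups on the sulfur.

The reaction as drawn is `O=[S:5]1(=O)[CH2:1][CH:3]=[CH:8][CH:7]=[C:10](C2CC2)[CH2:4]1>>O=[S:5]=O.C1CC1[C:10](/[CH:7]=[CH:8]\[CH:3]=[CH2:1])=[CH2:4]`. As drawn, from left to right, this step is a cheletropic loss of sulfur dioxide from a 2,7-dihydrothiepine 1,1-dioxide to a hexa-1,3,5-triene whose middle double bond is cis along the chain.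

C1-S5 breaks and C4-S5 breaks in this step, and the sulfur leaves with its two oxygens. The carbon skeleton stays connected, with C1 and C4 as the two methylene ends of the new chain and the cyclopropyl group still on C10. As drawn, C1-C3 rises to a double bond, C8-C7 rises to a double bond and C10-C4 rises to a double bond, while C3-C8 drops to a single bond and C7-C10 drops to a single bond. The drawing places the cyclopropyl group on the C4 side of the sulfur and leaves the course of the step open; for that course the calculation is the source.

The level is B3LYP-D3(BJ)/def2-SVP in the gas phase and the energies are given in electronic energy, unless something else is named; a barrier is counted from the minimum at the reactant end of the path. Bond orders are Wiberg bond orders in the IAO basis.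

Do C1-S5 and C4-S5 change together or one after the other? Along the path C1-S5 changes before C4-S5. At what point in the stretch does each of these bonds reach half of its change? C1-S5 reaches half of its change at 31% of the stretch of the path in which the bonds change, and C4-S5 reaches half of its change at 48% of that stretch.

Where does the transition state lie? The transition state comes at 48% of that stretch. How far have the two breaking bonds changed by then? The two breaking bonds have made 64% of their change in bond order at the transition state, on average: by that measure (under 40% early, over 60% late) it is late; where it lies on the way, in per cent of the stretch, is another measure. Which of the two has come further at that saddle point? C1-S5 is further along than C4-S5 at the transition state.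

How high is the barrier? The climb comes out as a 20.8 kcal/mol barrier in electronic energy above the minimum at the reactant end of the path at B3LYP-D3(BJ)/def2-SVP in the gas phase. Beside it stands a 37.5 kcal/mol barrier in electronic energy above the minimum at the reactant end of the path at ωB97M-V/def2-TZVP//B3LYP-D3(BJ)/def2-SVP in the gas phase.

Turning to S5 and its bonds to C1 and C4, at 50% of the stretch of the path in which the bonds change the electronic energy at B3LYP-D3(BJ)/def2-SVP in the gas phase is 20.7 kcal/mol above the minimum at the reactant end of the path, with C1-S5 at 2.59 Å (bond order 0.16), C4-S5 at 2.21 Å (0.36). S5, C1 and C4 remain the atoms to look at: at 99% of that stretch the energy is 16.2 kcal/mol, with C1-S5 at 3.04 Å (bond order 0.02), C4-S5 at 2.71 Å (0.10).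

The point at 99% of that stretch is not the path's end: its energy stands 2.4 kcal/mol above the minimum at the product end of the path. For the whole step the calculation has a reaction energy in electronic energy between the minima at the two ends of the path at B3LYP-D3(BJ)/def2-SVP in the gas phase that comes to 13.8 kcal/mol. With the geometries unchanged, a better level, ωB97M-V/def2-TZVP, gives this step a reaction energy of +23.2 kcal/mol.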